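How high is the barrier when one aromatic ring system has to swing past another, through the plane of both? Time to stop wondering and look at the drawings. In each the step is a biaryl-type turn through the plane. Quick note to self on where the values in these notes come from. The source of the energies and coordinates is the neural network potential OrbMol v2.

First up is `c1c[cH:3][c:1](-[c:7]2[cH:8]ccc3[c:6]2nc(C(=O)O)cc3C(O)=O)[c:2]2c1ccc[cH:5]2`, molecule A. It is a quinoline with carboxylic acid groups on its pyridine ring and a naphthyl group on its benzo ring, attached through C1-C7. The acid groups sit out on the far side of the quinoline, and C6 is the fusion carbon bonded to the ring nitrogen. Around C1-C7 of molecule A, C3 bears a hydrogen, C2 belongs to a fused ring, C8 bears a hydrogen and C6 belongs to a fused ring. On the naphthyl side, H5 sits in the neighbouring ring, on the carbon bonded to C2. In the flat form of molecule A C2 lines up with C8, and C3 with C6.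

Next comes `[c:9]1([n:10]2c(nc[cH:11]1)c(C#N)c(-c1ccccc1)[n:13]2)-[c:12]1[c:15]2c(cccc2)cc[cH:14]1`, molecule B. Here a pyrazole and a pyrimidine are fused and share the bridgehead N10, the pyrazole ring carries a cyano group and a phenyl group, and C9 of the pyrimidine ring holds a naphthyl group. Around C9-C12 of molecule B, C15 belongs to a fused ring, C14 bears a hydrogen, N10 belongs to a fused ring and C11 bears a hydrogen. Keep an eye on N13, which is bonded to N10, and on H14, which sits on C14. At the top of the barrier N10 of molecule B faces C14 and C11 faces C15.

Then there is `c1[cH:22][c:24]([c:19]2c(N(CC2)C(c2ncc(CNCCO)s2)=O)c1)-[c:18]1[c:23]2[cH:17]nn(c2cc[cH:21]1)C`, molecule C. An indazole with a methyl group on nitrogen is joined through its benzo ring to the benzo ring of an indoline, along C18-C24. The indoline nitrogen is an amide, acylated by a thiazole carbonyl, and the thiazole holds a side chain with an amine and a terminal alcohol. Of the four atoms beside the axis of molecule C, C23 belongs to a fused ring, C21 bears a hydrogen, C19 belongs to a fused ring and C22 bears a hydrogen. H17 sits on the pyrazole carbon bonded to C23, and C19 is bonded to a methylene of the saturated ring. At the top of the barrier C23 of molecule C faces C22 and C21 faces C19. These molecules differ in more than the groups next to the axis.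

How do the barriers rank across the set? Gas-phase electronic energy is meant, counted from the starting form. The calculation gives a barrier of 21.1 kcal/mol for molecule A. A single starting conformer stands behind each barrier. The end of molecule A lies at 0.1 kcal/mol against the start, which counts as level. At the top of the barrier the angle between the two ring planes of molecule A comes to 13°; it is about 65° in the starting form and about 65° in the final form. On the edge where C2 of molecule A faces C8, the closest contact at the top of the barrier is H5···H8 at 1.63 Å.

Next on the page comes a climb of 15.5 kcal/mol to the saddle point for molecule B. The end of molecule B lies at 0.1 kcal/mol against the start, which counts as level. At the top of the barrier the angle between the two ring planes of molecule B comes to 11°; it is about 60° in the starting form and about 60° in the final form. Where N10 of molecule B passes C14, N13···H14 closes to 1.98 Å at the top of the barrier.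

The final entry is a climb of 8.9 kcal/mol to the saddle point for molecule C. End minus start of molecule C comes to 0.3 kcal/mol, and the two count as level. In the starting form the angle between the two ring planes of molecule C is about 55°, at the top of the barrier 1°, in the final form about 60°. On the edge where C23 of molecule C faces C22, the closest contact at the top of the barrier is H17···H22 at 1.75 Å.

Method note, for anyone reusing these values. The potential imitates ωB97M-V with def2-TZVPD. Then a note on the path over the top. A single transition state was located in each molecule, and others may exist. Now the whole set goes in order, which answers the opening question. Ranked by rising barrier: molecule C, molecule B, molecule A.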